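The forecaster could see the two drawn structures, the list of bonds that change, and the level and medium of the calculation to come; no energy, distance or frequency was available to it. The reaction is `NC(=O)[NH+:5]([O-:6])[C:2](N)=O>>NC(=O)[NH:5][O:6][C:2](N)=O`. In the reactant `NC(=O)[NH+:5]([O-:6])[C:2](N)=O`, N5 carries a formal positive charge, a hydrogen atom and two carbamoyl groups, and O6 is an oxide oxygen with a formal negative charge bonded directly to N5. In the product `NC(=O)[NH:5][O:6][C:2](N)=O`, both formal charges are gone and the carbamoyl carbon C2 sits on O6. The bond C2-O6 forms and the bond N5-C2 breaks. O6 and C2 are both attached to N5, so the three reacting atoms make up a ring of three at the transition state.

The forecaster reasoned that a negatively charged oxygen held next to a carbonyl carbon should attack it readily. It reasoned that the positively charged nitrogen should leave that carbon easily, and that the second carbamoyl group on N5 should ease the departure. The cancelling of the two formal charges was expected to release a great deal of energy. Against this the forecaster held that closing a ring of three atoms and bending the oxygen toward the carbonyl group should cost enough to keep a barrier in place. From the expected release of energy the forecaster inferred that the transition state would lie close to the reactant. The new carbon-oxygen contact was therefore expected to be still long there, and the carbon-nitrogen bond was expected to be stretched only a little beyond its usual length.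

The geometry comes before the energies. At this level of theory the reactant has N5-C2 measuring 1.56 Å at the reactant end of the path, and the saddle point shows 1.75 Å for C2-O6 and 1.62 Å for N5-C2 at the transition state. The product minimum has C2-O6 measuring 1.39 Å at the product end of the path. The saddle point carries a single imaginary frequency of 515i cm-1, and within that mode C2-O6 makes up 70% of the stretching of the two forming and breaking bonds in the imaginary mode. According to the calculation, the path runs in one stage.

How far the two bonds have changed is a question of bond orders, and a convention is needed for them: by bond order is meant the Wiberg bond order in the IAO basis, by charge the IAO charge, at B3LYP-D3(BJ)/def2-SVP. The calculation gives a C2-O6 bond order of 0.40 at the transition state and an N5-C2 bond order of 0.59. Expressed as progress, C2-O6 has made 38% of its change in bond order, and N5-C2 has made 24% of its change in bond order. At this level on average the two forming and breaking bonds stand at 31% of their change in bond order. The charges on the oxide oxygen can be followed as well: the calculation gives O6 with a charge of -0.64 e at the reactant end of the path and O6 with a charge of -0.51 e at the transition state.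

The energies also need a convention: unless something else is named, an energy here is an electronic energy at M06-2X/def2-TZVP on geometries from B3LYP-D3(BJ)/def2-SVP in the gas phase, and a barrier is counted from the minimum at the reactant end of the path. For the height of the saddle point, the calculation shows that the same saddle point gives a barrier of 21.9 kcal/mol at B3LYP-D3(BJ)/def2-SVP, 20.5 kcal/mol at ωB97M-V/def2-TZVP and 20.6 kcal/mol at M06-2X/def2-TZVP. The whole step comes out with a reaction energy of -27.4 kcal/mol in electronic energy between the minima at the two ends of the path at M06-2X/def2-TZVP//B3LYP-D3(BJ)/def2-SVP in the gas phase.

The four guesses can now be taken one at a time. On the barrier, the blind forecast of 18.0 kcal/mol for the barrier at M06-2X/def2-TZVP came out 2.6 kcal/mol too low. On the forming bond, the blind forecast of 1.95 Å for C2-O6 at the transition state came out 0.20 Å too long. On the breaking bond, the forecast of 1.62 Å for N5-C2 came out exactly right, which counts as a hit. On the place of the saddle point along the path, the blind forecast that the transition state would be early holds: this is an early transition state.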